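Notes to self on this one. The forecaster could see the structures and the bonds that change, and it could see nothing of the calculation: no energy, no length, no charge, no bond order. Start where it started, with the step as drawn: `C[c:7]1[n:1][n:9][n:4](-c2cccc(-c3ccc(Cl)cc3)c2)[n:2]1>>C[C:7]#[N+:2][N-:4]c1cccc(-c2ccc(Cl)cc2)c1.[N:1]#[N:9]`.

As drawn, from left to right, this step is a loss of dinitrogen from a 2,5-disubstituted tetrazole to a nitrile imine.

Reading the drawing: the ring has five atoms, running C7, N1, N9, N4, N2 and back to C7. C7 carries the methyl group and N4 carries the biaryl group, a phenyl ring with a chlorophenyl group attached. The chlorine lies on the outer ring, at the para position. Two ring bonds break, C7-N1 and N4-N9. N1 and N9 stay joined and leave as dinitrogen. C7, N2 and N4 remain as a chain of three atoms, still bearing the same two groups. In that chain C7 and N2 are drawn with a triple bond, N2 has a formal positive charge and N4 a formal negative one. Nothing in the drawing says how high the climb is or how long the bonds get at the top of it; those have to be reasoned out.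

The forecaster reasoned that this dipole would be far less stable than the ring it comes from. It reasoned that the step should therefore cost energy overall, even with the strong triple bond of dinitrogen as payment. From that cost the forecaster inferred a late transition state, and it expected both breaking bonds to be well stretched there. The forecaster judged that the methyl group and the aryl group would leave this basic picture unchanged. It thought the chlorophenyl group would be too remote to matter. A figure for the barrier was guessed from that same picture. On the two bonds, the forecaster expected unequal stretching. It reasoned that C7-N1 would stretch the more, since C7 should take on triple-bond character to N2 as it lets go. It thought that N4-N9 would trail slightly, because N4 should hold on more reluctantly to the departing fragment.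

Now the calculation, energies before geometry. Barriers are counted from the reactant at its lowest located minimum; unless something else is named they are given in electronic energy with zero-point energy, in the gas phase, at ωB97M-V/def2-TZVP//B3LYP-D3(BJ)/def2-SVP. The two ends of the step are separated by a reaction energy in electronic energy with zero-point energy between the separate, relaxed molecules of the two sides at ωB97M-V/def2-TZVP//B3LYP-D3(BJ)/def2-SVP in the gas phase that comes to 17.0 kcal/mol. A side check on the medium comes next, starting with acetonitrile. Going from the gas phase to the SMD (solvation model based on density) continuum model of acetonitrile at B3LYP-D3(BJ)/def2-SVP, in electronic energy, raises the barrier, counted from the reactant at its lowest located minimum, by 1.6 kcal/mol. Toluene gets the same check. Going from the gas phase to the SMD (solvation model based on density) continuum model of toluene at B3LYP-D3(BJ)/def2-SVP, in electronic energy, raises the barrier, counted from the reactant at its lowest located minimum, by 1.3 kcal/mol. Now the height of the climb itself, level by level. With the saddle point and the minima on both sides kept as optimised at B3LYP-D3(BJ)/def2-SVP, the barrier in electronic energy with zero-point energy above the reactant at its lowest located minimum in the gas phase comes to 35.5 kcal/mol at B3LYP-D3(BJ)/def2-SVP, 41.1 kcal/mol at M06-2X/6-311+G(d,p), 41.7 kcal/mol at PBE0-D3(BJ)/def2-TZVP, 46.1 kcal/mol at ωB97X-D/def2-SVP and 43.0 kcal/mol at ωB97M-V/def2-TZVP. The blind forecast of 40.0 kcal/mol for the barrier in electronic energy with zero-point energy above the reactant at its lowest located minimum at ωB97M-V/def2-TZVP//B3LYP-D3(BJ)/def2-SVP in the gas phase came out 3.0 kcal/mol too low.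

Geometry next, one breaking bond at a time. The carbon-nitrogen bond comes with C7-N1 at 1.36 Å at the reactant end of the path, and then C7-N1 at 1.78 Å at the transition state. The forecast of 2.05 Å for C7-N1 came out 0.27 Å too long. The ring nitrogen-nitrogen bond comes with N4-N9 at 1.33 Å at the reactant end of the path, and then N4-N9 at 2.19 Å at the transition state. The forecast of 1.90 Å for N4-N9 came out 0.29 Å too short. The guess that C7-N1 would stretch the more, with N4-N9 trailing, did not hold.

What remains is how far each bond has travelled by the top of the climb, and that needs a scale. Bond orders are Wiberg bond orders in the IAO basis and charges are IAO charges, at B3LYP-D3(BJ)/def2-SVP. Charges come first, on the atoms of the breaking bonds. The aryl-bearing nitrogen comes with N4 with a charge of 0.15 e at the reactant end of the path, and then N4 with a charge of -0.18 e at the transition state. In the departing pair there is N1 with a charge of -0.21 e at the reactant end of the path, and then N1 with a charge of -0.05 e at the transition state. Its partner comes with N9 with a charge of -0.10 e at the reactant end of the path, and then N9 with a charge of -0.04 e at the transition state. The methyl-bearing carbon has C7 with a charge of 0.19 e at the reactant end of the path, and then C7 with a charge of 0.13 e at the transition state.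

Bond orders next. The breaking bonds show a bond order of 0.53 for C7-N1 and a bond order of 0.31 for N4-N9. The two bonds inside the departing and remaining fragments show a bond order of 1.91 for C7-N2 and a bond order of 2.52 for N9-N1. Measured along the whole path, C7-N1 has made 60% of its change in bond order, and N4-N9 has made 76% of its change in bond order. On average the two breaking bonds stand at 68% of their change in bond order. The two breaking bonds run with a synchronicity of 0.88 at the transition state. Along the path the bonds change in one stage, and along the path N4-N9 changes before C7-N1. The blind forecast that the transition state would be late holds: the transition state is late.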